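The forecaster saw the two structures, the bonds that change, the level, the medium and what was asked; it saw no number of the calculation. So no energy, no length and no bond order were in view. The step as drawn: `C[C:7](=[O:9])[N:4](C)[SiH2:5]c1ccccc1F>>C/[C:7]([O:9][SiH2:5]c1ccccc1F)=[N:4]\C`.

The step drawn here, read from left to right, is a 1,3-shift of a silyl group from nitrogen to oxygen.

On the left, Si5 is bonded to N4 and carries two hydrogens and a benzene ring with a fluorine ortho to the silicon. N4 carries a methyl group and is bonded to C7. C7 carries a second methyl group and is double-bonded to O9. On the right, Si5 is bonded to O9, and N4, still with its methyl group, is double-bonded to C7. So Si5-O9 forms and Si5-N4 breaks. C7-O9 drops to a single bond and N4-C7 rises to a double bond.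

The forecaster pictured silicon briefly bonded to both N4 and O9 in a roughly trigonal-bipyramidal arrangement. It reasoned that silicon would tolerate this arrangement well. It argued that the expansion of the coordination sphere at silicon would offset the cost of the bridge. The two hydrogens on Si5 should keep that silicon small and open. The ortho fluorine should make the silicon more electrophilic and help O9 engage. The forecaster inferred a single value for the barrier from these points. The forecaster expected Si5-N4 to be stretched beyond its normal length and Si5-O9 to be partly formed. Silicon should sit almost symmetrically between N4 and O9. The two ends of the step should be comparable in stability and the bridging symmetric in character, so the transition state should be central.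

Now to the computed path. Along the path the bonds change in one stage.

Take the bond that must break. The computed path opens with Si5-N4 measuring 1.79 Å at the reactant end of the path. Next on that bond comes Si5-N4 measuring 2.00 Å at the transition state. The forecast of 2.05 Å for Si5-N4 turned out 0.05 Å too long, which counts as a hit.

Then the bond that must form. The optimised saddle structure has Si5-O9 measuring 1.94 Å. The forecast of 2.00 Å for Si5-O9 turned out 0.06 Å too long, which counts as a hit. The product side shows Si5-O9 measuring 1.71 Å at the product end of the path.

Lengths are one measure of the change, and bond orders are another. By bond order is meant the Wiberg bond order in the IAO basis, by charge the IAO charge, at B3LYP-D3(BJ)/def2-SVP. The two silicon bonds stand at a bond order of 0.44 for Si5-O9 at the transition state and a bond order of 0.48 for Si5-N4. The two bonds at C7 stand at a bond order of 1.53 for N4-C7 and a bond order of 1.29 for C7-O9.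

How far have the silicon bonds come? Si5-O9 has covered 57% of the way to its product bond order, and Si5-N4 has covered 44% of the way to its product bond order. The two forming and breaking bonds have made 51% of their change in bond order on average, alongside a synchronicity of 0.88 at the transition state. The blind forecast that the transition state would be central holds: the transition state is central.

What about the two heteroatoms? For nitrogen the pair of charges is -0.44 e on N4 at the reactant end of the path and -0.35 e on N4 at the transition state. For oxygen the pair is -0.48 e on O9 at the reactant end of the path and -0.53 e on O9 at the transition state.

That leaves the energies. Unless the sentence names something else, read every energy as electronic energy at B3LYP-D3(BJ)/def2-TZVP on geometries from B3LYP-D3(BJ)/def2-SVP in the gas phase and every barrier as measured from the minimum at the reactant end of the path. The balance of the step comes to a 3.8 kcal/mol reaction energy in electronic energy between the minima at the two ends of the path at B3LYP-D3(BJ)/def2-TZVP//B3LYP-D3(BJ)/def2-SVP in the gas phase. At this level the product end lies further above the reactant end than the forecast of comparable stability suggested. The step has a barrier that comes to 13.6 kcal/mol in electronic energy above the minimum at the reactant end of the path at B3LYP-D3(BJ)/def2-TZVP//B3LYP-D3(BJ)/def2-SVP in the gas phase. The blind forecast of 26.0 kcal/mol for the barrier in electronic energy above the minimum at the reactant end of the path at B3LYP-D3(BJ)/def2-TZVP//B3LYP-D3(BJ)/def2-SVP in the gas phase turned out 12.4 kcal/mol too high.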